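The first molecule, `COC(=O)C[N+:8](=[CH2:2])[O-:5]`, has C2 as a bare methylene end double-bonded to N8. N8 has the formal plus charge, O5 has the formal minus charge, and N8 also carries a methylene group bearing the methyl ester. The second molecule, `O=C1OC[CH:1]=[CH:3]1`, is a five-membered lactone ring with a double bond between C1 and C3. C3 is bonded to the carbonyl carbon of the ring. C1 is bonded to the ring methylene, which leads on to the ring oxygen.

Two bonds form on every path, and the fork lies in which ends meet. On paths 1 and 2, C2-C3 forms and O5-C1 forms: `COC(=O)C[N+:8](=[CH2:2])[O-:5].O=C1OC[CH:1]=[CH:3]1>>COC(=O)C[N:8]1[CH2:2][C@H:3]2C(=O)OC[C@H:1]2[O:5]1`. On paths 3 and 4 the ends are swapped, so C2-C1 forms and O5-C3 forms: `COC(=O)C[N+:8](=[CH2:2])[O-:5].O=C1OC[CH:1]=[CH:3]1>>COC(=O)C[N:8]1[CH2:2][C@H:1]2COC(=O)[C@H:3]2[O:5]1` and `COC(=O)C[N+:8](=[CH2:2])[O-:5].O=C1OC[CH:1]=[CH:3]1>>COC(=O)C[N:8]1[CH2:2][C@@H:1]2COC(=O)[C@@H:3]2[O:5]1`. The products drawn for this pair of paths are mirror images, and each path gives both enantiomers. On all four, C2-N8 drops to a single bond, and the alkene bond between C1 and C3 drops to a single bond too. Each pair then splits by name: path 1 is endo and path 2 exo, path 3 is endo and path 4 exo. The reacting atoms form a ring of five atoms at each transition state.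

The forecaster mistook C2 for the more nucleophilic end of the dipole, which in a nitrone is the oxygen, O5. It reasoned that the carbonyl would leave C1 as the more electrophilic alkene carbon. From its mistaken view of C2, the forecaster argued that bonding C2 to C1 and O5 to C3 would suit the polarization of both partners. On the same mistaken premise, it reasoned that the reverse pairing on paths 1 and 2 would fight that polarization. The forecaster expected that paths 3 and 4 would have the lower barriers. It thought that the exo arrangement would remove contact between the lactone ring and the ester-bearing group on N8. The forecaster expected that exo would lie below endo within each pair, and that the choice of carbon would count for more than exo against endo.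

Barriers are counted from the separated molecules; unless something else is named they are given in electronic energy, in the gas phase, at ωB97M-V/def2-TZVP//B3LYP-D3(BJ)/def2-SVP. On the sequence of the four, the blind forecast that the barriers would rise in the order path 4, path 3, path 2 and path 1 does not hold: in rising order of the barrier in electronic energy above the separated molecules at ωB97M-V/def2-TZVP//B3LYP-D3(BJ)/def2-SVP in the gas phase: path 2, 6.3 kcal/mol; path 1, 7.8 kcal/mol; path 3, 11.5 kcal/mol, and path 4, 11.5 kcal/mol, about the same.

Now paths 1 and 2 side by side. The barrier in electronic energy above the separated molecules at ωB97M-V/def2-TZVP//B3LYP-D3(BJ)/def2-SVP in the gas phase of path 1 lies 1.5 kcal/mol above that of path 2, and path 2 is favoured over path 1, of the paths computed. The levels tried split on this verdict, and it belongs to the level named with the gap. Beside that, path 2 shows a barrier of 0.7 kcal/mol in electronic energy above the separated molecules at B3LYP-D3(BJ)/def2-SVP in the gas phase on path 2. Path 1 shows a barrier of 0.0 kcal/mol in electronic energy above the separated molecules at B3LYP-D3(BJ)/def2-SVP in the gas phase on path 1.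

Now to the transition states: charges are IAO charges and bond orders are Wiberg bond orders in the IAO basis, at B3LYP-D3(BJ)/def2-SVP. Taking the paths one at a time, the transition state of path 1 is central, and the two forming bonds have made 41% of their change in bond order on average at the transition state of path 1. Next, the transition state of path 2 is early, and the two forming bonds have made 38% of their change in bond order on average at the transition state of path 2. Then the transition state of path 3 is early, and the two forming bonds have made 39% of their change in bond order on average at the transition state of path 3. Finally, the transition state of path 4 is early, and the two forming bonds have made 40% of their change in bond order on average at the transition state of path 4.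

How even are the two forming bonds? In rising order of the synchronicity at the transition state: path 3, 0.78; path 4, 0.85; path 1, 0.92, and path 2, 0.96, about the same. O5-C1 and C2-C3 are about equally far along at the transition state of path 2.

Where does the charge sit on the alkene carbons? Path 1 shows -0.27 e on C3 at the transition state of path 1 and -0.05 e on C1. Path 2 shows -0.27 e on C3 at the transition state of path 2 and -0.07 e on C1. Path 3 shows -0.16 e on C1 at the transition state of path 3 and -0.17 e on C3. Path 4 shows -0.17 e on C1 at the transition state of path 4 and -0.17 e on C3.

And on C2, the methylene end of the first molecule? In rising order of the charge on C2 at the transition state: path 3, -0.19 e, and path 4, -0.19 e, about the same; path 1, -0.16 e, and path 2, -0.16 e, about the same. Does the charge on C2 at the transition state go along with the barrier?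

Among the four paths, in every pair that differs in both, the lower barrier in electronic energy above the separated molecules at ωB97M-V/def2-TZVP//B3LYP-D3(BJ)/def2-SVP in the gas phase goes with the less negative charge on C2 at the transition state; in one further pair the barrier differs though that charge does not.

Now the reaction energies. In the calculation, in rising order of the reaction energy in electronic energy between the separate, relaxed molecules of the two sides at ωB97M-V/def2-TZVP//B3LYP-D3(BJ)/def2-SVP in the gas phase: path 2, -36.2 kcal/mol; path 1, -34.2 kcal/mol; path 3, -30.6 kcal/mol, and path 4, -30.6 kcal/mol, about the same. Does the reaction energy go along with the barrier?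

Among the four paths, in every pair that differs in both, the lower barrier in electronic energy above the separated molecules at ωB97M-V/def2-TZVP//B3LYP-D3(BJ)/def2-SVP in the gas phase goes with the lower reaction energy between the separate, relaxed molecules of the two sides.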